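What can be read off the drawing before any number is asked for? The hydrogen member is drawn as `C[C:2](=[O:1])[C:8](CC#N)=[C:4]=[O:3].[CH2:6]=[O:7]>>C[C:2]1=[C:8](CC#N)[C:4](=[O:3])[O:7][CH2:6][O:1]1`. In `C[C:2](=[O:1])[C:8](=[C:4]=[O:3])CC#N`, C2 carries a methyl group and O1, C8 carries the cyano-bearing side chain, and C4 is double-bonded to both C8 and O3. The partner `[CH2:6]=[O:7]` brings C6 and O7, joined by a double bond. Two bonds form, O1-C6 and C4-O7. The product `CC1=C(CC#N)C(=O)OCO1` holds a six-membered ring.

The second member differs at one place: a hydrogen on C6 gives way to a trifluoromethyl group, in `[O:7]=[CH:6]C(F)(F)F`. The group stands directly on C6, an atom that gains a bond. C6 in turn is bonded to O7, the atom that forms the other new bond.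

What would such a group do, judged from the structures alone? The forecaster reasoned that it would pull electron density away from C6 and turn that carbon into a much stronger electrophile. It expected this to ease the attack of O1 on C6. Another effect was expected to work against it: O7 should become a poorer donor toward C4. The forecaster judged that C4 was electrophilic enough to need no strong donor. The forecaster concluded that the electronic gain would outweigh the loss at O7 and any slight penalty from the group itself. It guessed that the trifluoromethyl member would have the lower barrier, and it guessed a size for the gap as well.

Unless something else is named, an energy here is an electronic energy at ωB97M-V/def2-TZVP on geometries from B3LYP-D3(BJ)/def2-SVP in the gas phase, and a barrier is counted from the separated molecules. The blind forecast that the trifluoromethyl member would have the lower barrier holds: the barrier in electronic energy above the separated molecules at ωB97M-V/def2-TZVP//B3LYP-D3(BJ)/def2-SVP in the gas phase for the trifluoromethyl member, 3.5 kcal/mol, is lower than that for the hydrogen member, 5.0 kcal/mol. As for the size of the difference, the blind forecast of 2.0 kcal/mol for the gap by which the trifluoromethyl member would lie below the other, both barriers taken in electronic energy above the separated molecules at ωB97M-V/def2-TZVP//B3LYP-D3(BJ)/def2-SVP in the gas phase, came out 0.5 kcal/mol too large, which counts as a hit. With the group on C6 exchanged, the barrier in electronic energy above the separated molecules at ωB97M-V/def2-TZVP//B3LYP-D3(BJ)/def2-SVP in the gas phase of the trifluoromethyl member lies 1.5 kcal/mol below that of the hydrogen member.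

A barrier is one number. What has to be known next is how each transition state is built. By bond order is meant the Wiberg bond order in the IAO basis, by charge the IAO charge, at B3LYP-D3(BJ)/def2-SVP. How far along the path does each transition state stand? The transition state is early in both members.

The change sits on C6. The bond to ask about is O1-C6, and then C4-O7. How do the two compare in the member with hydrogen on C6? C4-O7 and O1-C6 are about equally far along at the transition state of the hydrogen member. How evenly do the two forming bonds change in each member? The synchronicity at the transition state of the hydrogen member, 0.96, is larger than that at the transition state of the trifluoromethyl member, 0.82.

What charge sits on the atom that carries the change? The charge on C6 at the transition state of the trifluoromethyl member, 0.24 e, is more positive than that at the transition state of the hydrogen member, 0.17 e. And the overall progress of the forming bonds, and the charges on the other reacting atoms? The two members are about the same in the mean share of their change in bond order that the two forming bonds have made, the charge on O1, the charge on C4 and the charge on O7, all at the transition state.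

Where does the step end? The reaction energy in electronic energy between the separate, relaxed molecules of the two sides at ωB97M-V/def2-TZVP//B3LYP-D3(BJ)/def2-SVP in the gas phase for the hydrogen member, -38.4 kcal/mol, is lower than that for the trifluoromethyl member, -35.6 kcal/mol.

One doubt remains: does the difference in barrier hang on the method used for the energies? The barrier in electronic energy above the separated molecules at B3LYP-D3(BJ)/def2-SVP in the gas phase for the trifluoromethyl member, -1.6 kcal/mol, is lower than that for the hydrogen member, 1.1 kcal/mol.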